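Let us begin with what the forecaster had on its desk: the structures, the bonds that change, the level, the medium and what was asked. It had no number from the calculation, and so no length, no charge and no energy of any kind. We put ourselves in the same seat and write the step on the board: `[CH:8]#[N+:1][S-:4].O=C/[CH:5]=[CH:9]/c1ccco1>>O=C[C@H:5]1[CH:8]=[N:1][S:4][C@@H:9]1c1ccco1`. The step drawn here, read from left to right, is a 1,3-dipolar cycloaddition of a nitrile sulfide to an alkene. Partner A is `[CH:8]#[N+:1][S-:4]`, which bears N1, S4 and C8, and partner B is `O=C/[CH:5]=[CH:9]/c1ccco1`, which bears C5 and C9.

Let us read the drawing slowly. Partner A is a short chain of three heavy atoms, with C8 at one end, N1 in the middle and S4 at the other end; N1 carries the formal positive charge and S4 the formal negative charge. Partner B has an aldehyde group on C5 and a furan ring on C9, with C5-C9 drawn double between them. Two bonds form, C8-C5 and S4-C9. C5-C9 drops to a single bond, and C8-N1 is drawn triple on the left and double on the right. The product carries a five-membered ring. The transition state we are looking at is the one with the aldehyde carbonyl group s-trans to the C5-C9 double bond.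

Now the forecaster's reasoning, in short. The forecaster reasoned that partner A would bend easily and lose little energy in distortion. It expected partner B to be a good electron-poor partner. From these two points the forecaster inferred a figure for the barrier above the separated molecules. The forecaster reasoned that C8-C5 should be the further advanced of the two new bonds, with two small atoms overlapping well. It argued that S4-C9 would stay long, with a large sulfur atom and a long final bond to carbon. It thought that charge transfer from sulfur to C9 would trail the carbon-carbon pairing. The forecaster concluded that both distances would stay far above their final values and that the reactants would be only slightly deformed. From this it inferred that the transition state should be early.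

Now we open the calculation and walk along the new bonds one at a time. Take the finished ring: the computed structure has a C8-C5 distance of 1.52 Å at the product end of the path and an S4-C9 distance of 1.89 Å. Those two distances are our reference points. The optimised transition state has a C8-C5 distance of 2.15 Å at the transition state. The forecast of 2.25 Å for C8-C5 came out 0.10 Å too long, which counts as a hit. On the sulfur side of the ring, the same structure has an S4-C9 distance of 2.88 Å. The forecast of 2.55 Å for S4-C9 came out 0.33 Å too short.

Next we ask how far the bonding has come. By bond order is meant the Wiberg bond order in the IAO basis, by charge the IAO charge, at B3LYP-D3(BJ)/def2-SVP. For the forming pair we find C8-C5 with a bond order of 0.31 at the transition state and S4-C9 with a bond order of 0.22. Among the old multiple bonds we have C8-N1 with a bond order of 2.23 and C5-C9 with a bond order of 1.45. Along the path the bonds change in one stage. Put as progress, C8-C5 has covered 32% of the way to its product bond order at the transition state, and S4-C9 has covered 25% of the way to its product bond order. The two forming bonds have made 28% of their change in bond order on average. The blind forecast that the transition state would be early holds: the saddle point is early.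

What about the charges on the four atoms that join up? The calculation places -0.12 e on S4 at the reactant end of the path, then 0.01 e on S4 at the transition state. For the other end of partner A we have -0.08 e on C8 at the reactant end of the path, then -0.02 e on C8 at the transition state. One reacting carbon of partner B carries -0.20 e on C5 at the reactant end of the path, then -0.21 e on C5 at the transition state. Its neighbour carries -0.09 e on C9 at the reactant end of the path, then -0.12 e on C9 at the transition state.

Now the energies, and here we need a convention. Unless something else is named, an energy here is an electronic energy at ωB97M-V/def2-TZVP on geometries from B3LYP-D3(BJ)/def2-SVP in the gas phase, and a barrier is counted from the separated molecules. Across the whole step the balance is a -44.7 kcal/mol reaction energy in electronic energy between the separate, relaxed molecules of the two sides at ωB97M-V/def2-TZVP//B3LYP-D3(BJ)/def2-SVP in the gas phase.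

Let us look at the frontier orbitals of the separate partners. Partner A has the HOMO of partner A at -6.3 eV at B3LYP-D3(BJ)/def2-SVP and the LUMO of partner A at -0.7 eV at B3LYP-D3(BJ)/def2-SVP. Partner B has the HOMO of partner B at -6.4 eV at B3LYP-D3(BJ)/def2-SVP and the LUMO of partner B at -2.3 eV at B3LYP-D3(BJ)/def2-SVP. The gap from the HOMO of partner A to the LUMO of partner B at B3LYP-D3(BJ)/def2-SVP, 4.0 eV, is smaller than the gap from the HOMO of partner B to the LUMO of partner A at B3LYP-D3(BJ)/def2-SVP, 5.8 eV.

Now we split the transition state into the deformation of each partner and the contact between them. The electronic distortion energy of partner B at B3LYP-D3(BJ)/def2-SVP in the gas phase, 4.8 kcal/mol, is smaller than that of partner A, 13.3 kcal/mol. Their contact comes to an electronic interaction energy of -15.9 kcal/mol between the two distorted partners at the transition state at B3LYP-D3(BJ)/def2-SVP in the gas phase. The 13.3 kcal/mol of electronic energy to distort partner A, the 4.8 kcal/mol of electronic energy to distort partner B and the electronic interaction energy of -15.9 kcal/mol between them add up to the barrier of 2.2 kcal/mol in electronic energy above the separated molecules at B3LYP-D3(BJ)/def2-SVP in the gas phase.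

One question remains on the board: how high is the barrier across the levels? With the saddle point and the minima on both sides kept as optimised at B3LYP-D3(BJ)/def2-SVP, the barrier in electronic energy above the separated molecules in the gas phase comes to 2.2 kcal/mol at B3LYP-D3(BJ)/def2-SVP, 2.9 kcal/mol at PBE0-D3(BJ)/def2-TZVP, 7.3 kcal/mol at ωB97X-D/6-311+G(d,p) and 6.9 kcal/mol at ωB97M-V/def2-TZVP. The blind forecast of 10.0 kcal/mol for the barrier in electronic energy above the separated molecules at ωB97M-V/def2-TZVP//B3LYP-D3(BJ)/def2-SVP in the gas phase came out 3.1 kcal/mol too high.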